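`FC(F)[C:7](=[CH2:8])[N-:1][N+:9]#[C:6]c1ccccc1>>FC(F)[C:7]1=[N:1][N:9]=[C:6](c2ccccc2)[CH2:8]1`

`c1ccc(O[C:7](=[CH2:8])[N-:1][N+:9]#[C:6]c2ccccc2)cc1>>c1ccc(O[C:7]2=[N:1][N:9]=[C:6](c3ccccc3)[CH2:8]2)cc1`

Read from left to right, both reactions drawn here are of one class: each is a 1,5-electrocyclisation of an N-vinyl nitrile imine.

The difluoromethyl member and the phenoxy member differ at one position: the group on C7. In the difluoromethyl member C7 carries a carbon with two fluorines and one hydrogen; in the phenoxy member it carries an oxygen that leads on to a phenyl ring. Everything else in the two starting molecules is the same. Each is an open chain: a phenyl ring on C6, C6 triple-bonded to N9, N9 bonded to N1, N1 bonded to C7, and C7 double-bonded to the terminal methylene carbon C8. As drawn, N9 carries a positive formal charge and N1 a negative one.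

The reaction is the same in both members. The two ends of the chain, C6 and C8, join: C6-C8 is the new bond, and it closes the ring. Nothing breaks outright. The rest is a reshuffling of bond orders: N1-C7 rises to a double bond, C7-C8 drops to a single bond, and C6-N9 goes from a triple to a double bond. The changed group stands on neither atom of the new bond. It sits next to one: C7 is the neighbour of C8, and C7 keeps its three partners throughout.

Each product is a neutral five-membered ring with two neighbouring nitrogens and two carbon-nitrogen double bonds. Its ring methylene lies between the carbon bearing the phenyl ring and the carbon bearing the changed group.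

A barrier means, for both members, the height above the reactant at its lowest located minimum; all barriers here are electronic energies in the gas phase; both levels use one set of geometries, optimised at B3LYP-D3(BJ)/def2-SVP; no lower barrier is named where the two lie within 1.0 kcal/mol.

For the difluoromethyl member the barrier at M06-2X/def2-TZVP is 18.9 kcal/mol, for the phenoxy member it is 19.6 kcal/mol; with 0.7 kcal/mol between the two, the barriers are too close to call.

The difluoromethyl member comes to a barrier of 13.9 kcal/mol at ωB97M-V/def2-TZVP, the phenoxy member to one of 15.3 kcal/mol: the difluoromethyl member has the lower barrier, by 1.4 kcal/mol.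

The change from M06-2X/def2-TZVP to ωB97M-V/def2-TZVP moves the difluoromethyl member's barrier by -5.0 kcal/mol and the phenoxy member's by -4.3 kcal/mol: the gap (the phenoxy member's barrier less the difluoromethyl member's) goes from +0.7 kcal/mol to +1.4 kcal/mol and so moves by 0.7 kcal/mol.

Taking the counted pairs of the class together, 86 pairs of 59 reactions, the same change of level moves a barrier by 4.9 kcal/mol in the median and a pair's gap by 0.1 kcal/mol, sizes without sign; eight of ten gaps move by 0.3 kcal/mol or less; 25 of the pairs have a gap that is called at M06-2X/def2-TZVP: at ωB97M-V/def2-TZVP the order is kept in 18 of these, turned round in none and too close to call in 7; this pair is one of those counted.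

Where a further pair of the class comes in, the gap at M06-2X/def2-TZVP stands for the gap at ωB97M-V/def2-TZVP, give or take 0.3 kcal/mol in eight cases of ten; the barriers themselves move at least twice as far: 4.9 kcal/mol in the median against 0.1 kcal/mol; how true either level is lies outside these numbers.

Worked on this pair: a move of 0.7 kcal/mol, beyond the allowance of 0.3 kcal/mol; too close to call at M06-2X/def2-TZVP, the pair's order is called at ωB97M-V/def2-TZVP: the difluoromethyl member has the lower barrier.

How often such an estimate holds was counted on some computed cases of the class; for further cases it may hold less often.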